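The question is what changes in the step `CC(C)C[C:7]1=[C:2](C)[CH2:3][S:6](=O)(=O)[CH2:9]1>>CC(C)C[C:7]([C:2](C)=[CH2:3])=[CH2:9].O=[S:6]=O`, and how this step stands within its class. Sulfur S6 carries two oxygen atoms, and its two ring neighbours, C3 and C9, are methylene carbons. C2 stands next to C3 and bears a methyl group; C7 stands next to C9 and bears an isobutyl group. As drawn, from left to right, this step is a cheletropic loss of sulfur dioxide from a 3-sulfolene to a diene. The reactant `C[C:2]1=[C:7](CC(C)C)[CH2:9][S:6](=O)(=O)[CH2:3]1` is a five-membered ring of one sulfur and four carbons. The product side holds two separate molecules: the open-chain diene `[CH2:3]=[C:2](C)[C:7](=[CH2:9])CC(C)C` and sulfur dioxide `O=[S:6]=O`. C9-S6 and C3-S6 break, and S6 ends up bonded to its two oxygen atoms alone. No bond joins two atoms that were unbonded in the reactant. C9-C7 rises to a double bond, and C2-C3 rises to a double bond. C7-C2, the double bond of the ring, drops to a single bond. In the diene, C3 and C9 are the two terminal carbons, each with two hydrogens. Reaction energies are differences between the separate, relaxed molecules of the two sides; the two levels differ in how the energy is computed, not in the structures: the geometries are those of B3LYP-D3(BJ)/def2-SVP; all energies are electronic energies in the gas phase. This step's reaction energy is 11.8 kcal/mol at B3LYP-D3(BJ)/def2-SVP and 20.1 kcal/mol at ωB97M-V/def2-TZVP; the shift is +8.3 kcal/mol. Among the 493 steps counted for this class, the median shift is +8.8 kcal/mol and eight of ten fall between +7.6 kcal/mol and +10.1 kcal/mol; this step is among those counted and lies inside that span. Given a further step of the class, the reaction energy at ωB97M-V/def2-TZVP is estimated as the one at B3LYP-D3(BJ)/def2-SVP plus 8.8 kcal/mol; 1.3 kcal/mol is the margin, as far as that span reaches from the median; the margin is on the shift between the two levels alone, not on how accurate either level is. Worked on this step, 11.8 kcal/mol plus 8.8 kcal/mol makes 20.6 kcal/mol; the calculation at ωB97M-V/def2-TZVP has 20.1 kcal/mol, 0.5 kcal/mol away, inside the margin.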